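What do the drawn structures alone tell us? In `N#CC[C:5](=[O:4])[CH:7]=[C:9]=[O:1]` a ketone carbonyl, O4 on C5, is joined through C7 to a ketene carbon, C9, which carries O1. C5 also bears a cyanomethyl group. In `C1C[C:10](=[O:8])C1` the carbonyl carbon C10 is a member of a four-membered ring and carries O8. The product `N#CC[C:5]1=[CH:7][C:9](=[O:1])[O:8][C:10]2(CCC2)[O:4]1` holds a six-membered ring with two oxygens. Two bonds form: O4-C10 closes and C9-O8 closes. C10 becomes a spiro centre shared by both rings.

How high would one place the climb, seeing nothing else? The forecaster reasoned that the ketene carbon should be readily attacked by the ketone oxygen. It reasoned that the cyanomethyl group would hardly alter the barrier. The four-membered ring was expected to gain relief as its carbonyl carbon turned tetrahedral, which should ease the climb and add to the energy released. The forecaster argued that two new carbon-oxygen single bonds and an ester carbonyl should repay the two pi bonds given up.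

Which number is meant by the barrier has to be fixed before any is quoted: what follows is electronic energy at ωB97M-V/def2-TZVP on geometries from B3LYP-D3(BJ)/def2-SVP in the gas phase wherever nothing else is named, with each barrier counted from the separated molecules. On those terms the saddle point shows a barrier of 2.1 kcal/mol in electronic energy above the separated molecules at ωB97M-V/def2-TZVP//B3LYP-D3(BJ)/def2-SVP in the gas phase. On the height of the climb, the blind forecast of 13.0 kcal/mol for the barrier in electronic energy above the separated molecules at ωB97M-V/def2-TZVP//B3LYP-D3(BJ)/def2-SVP in the gas phase came out 10.9 kcal/mol too high. The two sides are separated by a reaction energy of -27.8 kcal/mol in electronic energy between the separate, relaxed molecules of the two sides at ωB97M-V/def2-TZVP//B3LYP-D3(BJ)/def2-SVP in the gas phase. The blind forecast of -21.0 kcal/mol for the reaction energy in electronic energy between the separate, relaxed molecules of the two sides at ωB97M-V/def2-TZVP//B3LYP-D3(BJ)/def2-SVP in the gas phase came out 6.8 kcal/mol too high.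

What else must be known before this counts as a barrier? Zero-point energy is the vibrational energy that a molecule keeps even in its lowest state. With it the calculation has a barrier of 4.3 kcal/mol in electronic energy with zero-point energy above the separated molecules at ωB97M-V/def2-TZVP//B3LYP-D3(BJ)/def2-SVP in the gas phase. The next kind is enthalpy: going from electronic energy to enthalpy at B3LYP-D3(BJ)/def2-SVP in the gas phase raises the barrier, counted from the separated molecules, by 1.3 kcal/mol. What does free energy do? Here going from electronic energy to free energy (harmonic, 1 atm) at B3LYP-D3(BJ)/def2-SVP in the gas phase raises the barrier, counted from the separated molecules, by 16.1 kcal/mol, and the result is a barrier of 18.2 kcal/mol in free energy (harmonic, 1 atm) above the separated molecules at ωB97M-V/def2-TZVP//B3LYP-D3(BJ)/def2-SVP in the gas phase. How are the low modes handled? Treated after Grimme, they leave a barrier of 18.0 kcal/mol in free energy (low modes after Grimme, 1 atm) above the separated molecules at ωB97M-V/def2-TZVP//B3LYP-D3(BJ)/def2-SVP in the gas phase. Which standard state applies is the remaining question, and at the other one the computed value is a barrier of 16.1 kcal/mol in free energy (low modes after Grimme, 1 M) above the separated molecules at ωB97M-V/def2-TZVP//B3LYP-D3(BJ)/def2-SVP in the gas phase.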